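Bonds to track in `[H]/[O+:8]=[C-:3]/[C:2]1(N)C(=O)O[CH2:1]1>>N[C:2]1=[C:3]([OH:8])[CH2:1]OC1=O`: C1-C3 has to be made and C1-C2 has to be broken. A carbon-carbon bond forms, a carbon-carbon bond breaks, a carbon-carbon single bond becomes a double bond and a carbon-oxygen double bond becomes a single bond: this pattern the step shares with the other members of its class, steps that start from one molecule, all from a public data set, all recomputed alike. In the steps of one class the same bonds change and the same ones share an atom; the members have at most 10 non-hydrogen atoms.

The reactant is a single molecule, neutral overall, built on a four-membered cyclic ester. Its ring runs through C2, the carbonyl carbon, the ring oxygen and the methylene carbon C1. C2 carries four bonds: to C1, to the carbonyl carbon, to the amino group and to C3. C3 has only two neighbours, C2 and O8, and the bond between C3 and O8 is drawn double, with a formal minus charge on C3 and a formal plus charge on O8. O8 bears one hydrogen. In the step, C1 parts from C2 and attaches to C3. The C3-O8 bond drops to a single bond, and C3-C2 rises to a double bond. At the saddle point C1, C2 and C3 form a three-membered ring, with O8 outside it. The product `N[C:2]1=[C:3]([OH:8])[CH2:1]OC1=O` is a five-membered cyclic ester that has taken C3 into its ring. On its new ring double bond, C2 bears the amino group and C3 a hydroxy group, and both formal charges are gone.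

Geometries from B3LYP-D3(BJ)/def2-SVP; on them electronic energies in the gas phase, barriers from the minimum at the reactant end of the path. 10.0 kcal/mol at B3LYP-D3(BJ)/def2-SVP, 11.7 kcal/mol at ωB97M-V/def2-TZVP: this step's barrier moves by +1.7 kcal/mol between the two. That move has a median of +2.4 kcal/mol in its class (62 steps computed alike) and runs from +0.4 kcal/mol to +3.7 kcal/mol in eight of ten: this step lies inside that span. The barrier at ωB97M-V/def2-TZVP of a next step computed alike is estimated by its barrier at B3LYP-D3(BJ)/def2-SVP with the class's median added, give or take 2.0 kcal/mol: the sum lay that near in eight of ten or more of the steps counted. With nothing added this step's barriers at B3LYP-D3(BJ)/def2-SVP and at ωB97M-V/def2-TZVP lie 1.7 kcal/mol apart; the class's median added gives a sum of 12.4 kcal/mol, 0.7 kcal/mol away: within the allowance. This step is itself among the 62 steps counted.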